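The forecaster thought of charge on seeing `O1[C@H](C[OH:7])C=CC(=O)C1.CN(c1cc[n+:5](cc1)[C:4](C)=O)C.C(C)(C)C([O-:2])=O>>C([O:7][C:4](=O)C)[C@@H]1C=CC(CO1)=O.O=C([OH:2])C(C)C.CN(C)c1cc[n:5]cc1`. It reasoned that the acetyl dimethylaminopyridinium and the isobutyrate should lie as a tight ion pair, and that this pair should be strongly stabilised.

Before following that thought, read the labels. O7 is the hydroxyl oxygen of the substrate and carries H7. C4 is the acetyl carbon, bonded to the ring nitrogen N5. O2 is an oxygen of the isobutyrate. Across the arrow, O7-C4 and H7-O2 form, while C4-N5 and O7-H7 break. The drawing shows an acyl transfer from an acyl pyridinium ion to an alcohol, with a carboxylate taking the proton. The forecaster was given the structures, the changing bonds, the method and the questions, and no number.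

The forecaster reasoned that the step should have to give up part of the charge attraction. It argued that the ion pair should collapse to neutral products, and that this should make the step clearly exothermic and help to hold the barrier down. The forecaster reasoned that organising the three partners and pyramidalising C4 should still cost energy. It guessed a figure for the barrier from this balance.

The two bonds that break were also given estimates. The forecaster expected C4-N5 to be noticeably stretched at the saddle point, since C4 should be becoming tetrahedral and the neutral pyridine should be a good leaving group. The proton should have moved clearly toward the carboxylate, because the alcohol oxygen should become nucleophilic enough only as the carboxylate pulls on it. O7-H7 should be clearly stretched at the transition state, and H7 should be not yet fully delivered to the carboxylate.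

Now to the calculation. The origin of the energies and structures is OrbMol v2, a neural network potential. The potential was trained to match ωB97M-V with def2-TZVPD. A small network trained on similar steps at the potential's target DFT level corrected the electronic energies. Barriers count from the minimum on the reactant side, as gas-phase electronic energy; at the reactant end the molecules lie together as a single complex.

For this step the computation shows a barrier that comes to 8.3 kcal/mol, and the blind forecast of 12.0 kcal/mol for the barrier was 3.7 kcal/mol too high. The step as a whole comes out with a reaction energy of -16.7 kcal/mol, from one end of the path to the other, with the products still together as one complex. Only one starting arrangement and conformer of the partners was followed.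

Next comes the transition state itself, and the new contacts there. The optimised structure shows an O7-C4 length of 1.88 Å at the transition state, set beside O7-C4 at 1.37 Å at the path's product end. On the carboxylate side it has H7-O2 measuring 1.20 Å at the saddle point, set beside H7-O2 of length 0.98 Å at the path's product end.

A length alone tells a chemist only part of what a bond is doing. GFN2-xTB provided the Wiberg bond orders. The new bonds appear at the saddle point as O7-C4 with a bond order of 0.38 at the transition state and H7-O2 with a bond order of 0.44. The old bonds show C4-N5 with a bond order of 0.80 and O7-H7 with a bond order of 0.39.

Now the two distances that carried estimates. At the acetyl carbon, the computed structures have a C4-N5 length of 1.46 Å at the path's start and a C4-N5 distance of 1.54 Å at the transition state. The guess of 1.70 Å for C4-N5 turned out 0.16 Å too long. On the hydroxyl group, the computation shows O7-H7 measuring 1.00 Å at the path's reactant end and an O7-H7 distance of 1.21 Å at the saddle. As to the proton on O7, the forecast of 1.20 Å for O7-H7 turned out 0.01 Å too short. Zero-point energy is not part of the electronic energies, and a hydrogen moves in this step. At the end of this path the pyridine has left the carbon; a shallow tetrahedral adduct on the way is not ruled out at the reference level.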